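In `C[C:9](=[CH2:5])[CH-:1][N+:6]#[C:3]c1cccc(Cl)c1>>C[C:9]1=[CH:1][N:6]=[C:3](c2cccc(Cl)c2)[CH2:5]1` the one bond to make is C3-C5, and the drawing breaks no bond outright, though others change their order. As drawn, from left to right, this step is a 1,5-electrocyclisation of a C-vinyl nitrile ylide. Start with what the reactant `[CH2:5]=[C:9](C)[CH-:1][N+:6]#[C:3]c1cccc(Cl)c1` carries. N6 bears the positive charge and has a triple bond to C3. Its other neighbour, C1, bears the negative charge and one hydrogen. C1 is joined to C9, which carries a methyl group and a double bond to C5, the methylene end of the vinyl part. C3 carries the aryl ring, a phenyl ring with chlorine in the meta position. As C3-C5 forms, C9-C5 drops to a single bond and C1-C9 rises to a double bond. The triple bond C3-N6 becomes a double bond. The product `C[C:9]1=[CH:1][N:6]=[C:3](c2cccc(Cl)c2)[CH2:5]1` is a neutral five-membered ring of four carbons and one nitrogen. New in it is the C3-C5 bond: C3 now bears the aryl ring, N6 and C5, while C5 bears two hydrogens, C3 and C9. The geometries come from B3LYP-D3(BJ)/def2-SVP; the barriers, electronic energies in the gas phase, count from the reactant at its lowest located minimum. The barrier of this step: 13.8 kcal/mol at M06-2X/def2-TZVP; 10.9 kcal/mol at ωB97M-V/def2-TZVP; the move, -2.9 kcal/mol. In its class, 73 steps computed alike, the same change comes to -2.8 kcal/mol in the median and to between -3.2 kcal/mol and -2.6 kcal/mol in eight of ten: this step lies inside that span. What carries over to a next step computed alike is the barrier at M06-2X/def2-TZVP plus the class's median, with an allowance of 0.4 kcal/mol, as an estimate of the barrier at ωB97M-V/def2-TZVP: the sum lay that near in eight of ten or more of the steps counted. Left as it stands, this step's 13.8 kcal/mol at M06-2X/def2-TZVP lies 2.9 kcal/mol from its barrier at ωB97M-V/def2-TZVP; with the median added the sum reads 11.0 kcal/mol and misses by 0.1 kcal/mol: within the allowance. None of the 73 steps counted is this step.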